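`CC(C)/[CH:6]=[S+:3]/[O-:9].C/[CH:5]=[CH:8]/C=O`

Two bonds have to be made here, C6-C8 and O9-C5, and the drawn structures show none that has to be broken outright. The reaction as drawn is `CC(C)/[CH:6]=[S+:3]/[O-:9].C/[CH:5]=[CH:8]/C=O>>CC(C)[C@@H:6]1[S:3][O:9][C@H:5](C)[C@H:8]1C=O`. The step drawn here, read from left to right, is a 1,3-dipolar cycloaddition of a sulfine (a thiocarbonyl oxide) to an alkene.

The sulfine `CC(C)/[CH:6]=[S+:3]/[O-:9]` carries the isopropyl group on C6, and C6 is double-bonded to S3. S3 bears a formal positive charge, and O9, attached to S3, bears a formal negative one. The alkene `C/[CH:5]=[CH:8]/C=O` has its double bond between C5 and C8, with the methyl group on C5 and the aldehyde group on C8. In the product `CC(C)[C@@H:6]1[S:3][O:9][C@H:5](C)[C@H:8]1C=O`, C6 is bonded to C8 and O9 is bonded to C5, so the five atoms C6, S3, O9, C5 and C8 make up one ring. S3 has C6 and O9 as its two ring neighbours, and O9 has S3 and C5. The isopropyl, methyl and aldehyde groups stay on C6, C5 and C8 as substituents of that ring, and all three carbons are drawn with a defined configuration. C6-S3 drops to a single bond. C8-C5 drops to a single bond. S3-O9 is drawn as a single bond on both sides of the arrow, and the formal charges on S3 and O9 are gone from the drawn product.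

Does the path from the two partners to this ring run in one stage or in several?
The path runs in one stage.

Energies are given in electronic energy at B3LYP-D3(BJ)/def2-SVP in the gas phase, unless something else is named, and a barrier is counted from the complex of the two partners. Bond orders are Wiberg bond orders in the IAO basis and charges are IAO charges.

Along the path, the atoms to watch are the pairs C6 with C8 and O9 with C5. 27% into the stretch of the path in which the bonds change, the electronic energy at B3LYP-D3(BJ)/def2-SVP in the gas phase stands at 10.3 kcal/mol above the complex of the two partners; C6-C8 is 2.54 Å long (bond order 0.13), O9-C5 is 2.27 Å long (0.18).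

Where on this path does the transition state lie? The transition state lies at 48% of the stretch of the path in which the bonds change, and judged by how far the bond changes have come, the transition state is early.

How high does that saddle point stand? For this transition state the calculation finds a barrier in electronic energy above the complex of the two partners at B3LYP-D3(BJ)/def2-SVP in the gas phase that comes to 13.8 kcal/mol. Beside it stands a barrier in electronic energy above the complex of the two partners at ωB97M-V/def2-TZVP//B3LYP-D3(BJ)/def2-SVP in the gas phase that comes to 21.5 kcal/mol.

Now the pairs C6 with C8 and O9 with C5 once more. 99% into the stretch of the path in which the bonds change, the electronic energy at B3LYP-D3(BJ)/def2-SVP in the gas phase stands at 20.6 kcal/mol below the complex of the two partners; C6-C8 is 1.70 Å long (bond order 0.90), O9-C5 is 1.47 Å long (0.92). The point at 99% of that stretch is not the path's end: its energy stands 8.4 kcal/mol above the minimum at the product end of the path. The step has a reaction energy of -29.0 kcal/mol in electronic energy between the minima at the two ends of the path at B3LYP-D3(BJ)/def2-SVP in the gas phase. A basis as small as def2-SVP describes oxidised sulfur poorly. With the geometries unchanged, a better level, ωB97M-V/def2-TZVP, gives this step a reaction energy of -25.2 kcal/mol.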